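Groups first, straight off the drawing of `C[O:3][C@H:2](O)[C@H:9](C)[OH:7]>>C[O:3][C@H:9](C)[CH:2](O)[OH:7]`: C2 carries the methoxy oxygen O3, an unlabelled hydroxyl group and one hydrogen, and its neighbour C9 carries the hydroxyl oxygen O7, a methyl group and one hydrogen. What changes in this step is this: two carbon-oxygen bonds form and two carbon-oxygen bonds break; the class of this step holds steps that start from one molecule, taken from two public data sets and computed anew, that share one pattern of such changes with it. In the steps of one class the same bonds change and the same ones share an atom; the members have at most 9 non-hydrogen atoms.

Note to self on the reactant: seven non-hydrogen atoms, a three-carbon chain with C2 at one end as a hemiacetal carbon and C9 in the middle as a secondary alcohol carbon. C2 and C9 are both drawn with a set configuration. Now the changes, all among four labelled atoms. C2-O3 breaks and C9-O7 breaks. C2-O7 forms and C9-O3 forms, so O3 and O7 trade carbons in the same step. At the saddle point C2, O3, C9 and O7 make up a ring of four atoms. The product is a geminal diol: C2 now bears two hydroxyl groups, one of them through O7, and C9 bears the methoxy group beside its methyl.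

Gas phase, electronic energies, barriers from the minimum at the reactant end of the path; the geometries come from B3LYP-D3(BJ)/def2-SVP. At B3LYP-D3(BJ)/def2-SVP this step's barrier is 84.8 kcal/mol, at ωB97M-V/def2-TZVP 88.7 kcal/mol: a move by +3.9 kcal/mol. That move has a median of +3.4 kcal/mol in its class (127 steps computed alike) and runs from +0.9 kcal/mol to +5.3 kcal/mol in eight of ten: this step lies inside that span. The barrier at ωB97M-V/def2-TZVP of a next step computed alike is estimated by its barrier at B3LYP-D3(BJ)/def2-SVP with the class's median added, give or take 2.5 kcal/mol: in the class itself that held for eight of ten or more of the steps. Left as it stands, this step's 84.8 kcal/mol at B3LYP-D3(BJ)/def2-SVP lies 3.9 kcal/mol from its barrier at ωB97M-V/def2-TZVP; with the median added the sum reads 88.2 kcal/mol and misses by 0.5 kcal/mol: within the allowance. The 127 steps counted include this step.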